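Look at the board, all of you: on one side a carbon carrying an ethyl group and a methyl group, on the other a three-membered ring whose two alkene carbons each carry one hydrogen: `CC[C:4](C)=[N+:1]=[N-:6].C1[CH:7]=[CH:3]1>>CC[C@:4]1(C)[N:1]=[N:6][C@H:3]2C[C@@H:7]12`. As drawn, from left to right, this step is a 1,3-dipolar cycloaddition of a diazo compound to an alkene.

What is the left-hand molecule? It is a diazo compound with the chain C4, N1, N6. C4 holds the ethyl group and the methyl group, bears no hydrogen, and is joined to N1 by a double bond. N1 carries the formal positive charge, N6 carries the formal negative charge, and N1-N6 is drawn as a double bond. And the partner? That is cyclopropene: C7 and C3 are joined by the double bond, and a methylene carbon links them to complete the ring of three. Neither alkene carbon has any substituent beyond its hydrogen.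

Which bonds change? You connect the two ends of the chain to the two alkene carbons. C4-C7 forms, and N6-C3 forms. C4-N1 drops to a single bond, and C7-C3 drops to a single bond. N1-N6 is drawn double on both sides of the arrow. At the saddle point, C4, N1, N6, C3 and C7 form a ring of five atoms.

What is new in the product? You now have a five-membered ring holding both nitrogens, fused to the three-membered ring, and the formal charges are gone. C4 now bears the ethyl group, the methyl group, N1 and C7, and the drawing gives C4, C3 and C7 each a defined configuration.

Both barriers are electronic energies in the gas phase, counted from the separated molecules, on geometries from B3LYP-D3(BJ)/def2-SVP. 2.9 kcal/mol at B3LYP-D3(BJ)/def2-SVP, 5.8 kcal/mol at ωB97M-V/def2-TZVP: this step's barrier moves by +2.9 kcal/mol between the two. Its class, 633 steps computed alike, has a median of +4.0 kcal/mol for that change, with eight of ten from +3.2 kcal/mol to +5.8 kcal/mol: this step lies under the lower end of that span. In eight of ten or more of these steps the class's median, added to the barrier at B3LYP-D3(BJ)/def2-SVP, gave the barrier at ωB97M-V/def2-TZVP to within 1.8 kcal/mol: on a next step of the class computed alike allow for that much. Tried on this step: 6.9 kcal/mol expected, 5.8 kcal/mol found at ωB97M-V/def2-TZVP: off by 1.1 kcal/mol, inside the allowance.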